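`[H]\N=C(C)/[CH:9]=[CH:8]/[O+:2]=[C-:5]/C`

Two bonds have to break and one has to form. C9-H9 breaks, C8-O2 breaks, and C5-H9 forms. The starting material is `[H]\N=C(C)/[CH:9]=[CH:8]/[O+:2]=[C-:5]/C`, a chain in which O2 carries a formal positive charge and C5 a formal negative one. O2 links C5 to the alkene carbon C8, and the neighbouring alkene carbon C9 holds H9. The imine group with its methyl hangs on C9 and keeps its atoms through the step.

Follow the hydrogen. H9 leaves C9 and lands on C5, the carbon drawn with the negative charge. O2 lets go of C8 in the same step. What remains on the oxygen side is `C[CH:5]=[O:2]`, acetaldehyde, with H9 as its aldehyde hydrogen. What remains on the other side is `[H]/N=C(/C)[C:9]#[CH:8]`, where C9-C8, drawn double in the starting material, rises to a triple bond. One molecule goes in and two come out.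

The reacting atoms are C5, O2, C8, C9 and H9, and at the saddle point they form a ring of five atoms. The saddle point and the minima on either side of it were optimised at B3LYP-D3(BJ)/def2-SVP; every other level here is a single point on those geometries.

For anyone planning around such a fragmentation, the practical questions are these. How high is the barrier? How does its value differ when another level is applied to the same structures? What does the dispersion term contribute?

A word on conventions comes before any energy: unless something else is named, an energy here is an electronic energy at B3LYP-D3(BJ)/def2-SVP in the gas phase, and a barrier is counted from the minimum at the reactant end of the path.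

The dispersion term is the natural place to begin, and at B3LYP-D3(BJ)/def2-SVP, in electronic energy, the D3(BJ) dispersion term moves the barrier, counted from the minimum at the reactant end of the path, by 0.1 kcal/mol, which counts as about the same.

Next comes the change of level, and in electronic energy in the gas phase, the change from B3LYP-D3(BJ)/def2-SVP to M06-2X/def2-TZVP//B3LYP-D3(BJ)/def2-SVP raises the barrier, counted from the minimum at the reactant end of the path, by 4.4 kcal/mol.

For the remaining level the calculation finds that in electronic energy in the gas phase, the change from B3LYP-D3(BJ)/def2-SVP to ωB97M-V/def2-TZVP//B3LYP-D3(BJ)/def2-SVP raises the barrier, counted from the minimum at the reactant end of the path, by 3.6 kcal/mol.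

With the shifts told, the barriers themselves can be set side by side: the barrier in electronic energy above the minimum at the reactant end of the path in the gas phase, always with the saddle point and the minima on both sides as optimised at B3LYP-D3(BJ)/def2-SVP, comes to 23.0 kcal/mol at B3LYP-D3(BJ)/def2-SVP, 23.0 kcal/mol at B3LYP/def2-SVP, 27.4 kcal/mol at M06-2X/def2-TZVP and 26.7 kcal/mol at ωB97M-V/def2-TZVP.

That leaves the question of what the fragmentation returns in energy once acetaldehyde and the alkyne have parted. At the geometry's own level the step has a reaction energy of -25.6 kcal/mol in electronic energy between the minima at the two ends of the path at B3LYP-D3(BJ)/def2-SVP in the gas phase.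

With the dispersion term left out, the computed value is a reaction energy of -27.5 kcal/mol in electronic energy between the minima at the two ends of the path at B3LYP/def2-SVP//B3LYP-D3(BJ)/def2-SVP in the gas phase.

The third level assigns the step a reaction energy of -25.4 kcal/mol in electronic energy between the minima at the two ends of the path at M06-2X/def2-TZVP//B3LYP-D3(BJ)/def2-SVP in the gas phase.

The fourth level yields a reaction energy of -24.6 kcal/mol in electronic energy between the minima at the two ends of the path at ωB97M-V/def2-TZVP//B3LYP-D3(BJ)/def2-SVP in the gas phase.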